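The structures come first: `COC[C:7]1=[C:3](Cl)[C:4](=[O:10])[C:6](=[O:5])[O:2]1>>COC[C:7]([C:3](Cl)=[C:4]=[O:10])=[O:2].[C-:6]#[O+:5]`. The forecaster reasoned that C6 would depart with O5 as carbon monoxide once both of its ring bonds had gone. The step drawn here, read from left to right, is a loss of carbon monoxide from a furan-2,3-dione to an alpha-oxoketene.

What can be read off the drawing? The ring of the reactant has five atoms: O2, C7, C3, C4 and C6. C6 carries O5 and C4 carries O10, each as a carbonyl group. C3 bears the chlorine and C7 the methoxymethyl group, and a ring double bond joins C3 and C7. O2-C6 and C6-C4 are the two bonds that break, and both of them end on C6. In the ketene on the right, C3 and C4 are joined by a double bond, C3-C7 has dropped to a single bond, C4 holds O10, and C7 holds O2 as a ketone; in the carbon monoxide, C6-O5 has become a triple bond.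

Which of the two bonds should give way with less resistance? The forecaster reasoned that C6-C4 would be weak because it joined two carbonyl carbons. The forecaster expected O2-C6 to resist until late because O2 would keep donating its lone pair into the C6 carbonyl. The saddle point should then have C6-C4 stretched a long way and O2-C6 lengthened only modestly. The forecaster assumed that the products would lie above the reactant in electronic energy, and it reasoned that the barrier would reflect that climb. The forecaster pictured one bond largely broken and the other partly intact, and it judged such a transition state to be central.

What has to be known, in turn? First comes the height of the climb, and that calls for a stated convention. The level is ωB97M-V/def2-TZVP//B3LYP-D3(BJ)/def2-SVP in the gas phase and the energies are given in electronic energy, unless something else is named; a barrier is counted from the minimum at the reactant end of the path. Does the height depend on the method chosen? On the geometries optimised at B3LYP-D3(BJ)/def2-SVP, the saddle point's and those of the minima on both sides, the barrier in electronic energy above the minimum at the reactant end of the path in the gas phase comes to 28.7 kcal/mol at B3LYP-D3(BJ)/def2-SVP, 31.2 kcal/mol at M06-2X/6-31G(d), 30.6 kcal/mol at ωB97X-D/6-311+G(d,p), 31.4 kcal/mol at ωB97X-D/def2-TZVP and 29.0 kcal/mol at ωB97M-V/def2-TZVP. The blind forecast of 33.0 kcal/mol for the barrier in electronic energy above the minimum at the reactant end of the path at ωB97M-V/def2-TZVP//B3LYP-D3(BJ)/def2-SVP in the gas phase was 4.0 kcal/mol too high.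

Does a continuum around the molecule matter for that climb? Going from the gas phase to the SMD (solvation model based on density) continuum model of toluene at B3LYP-D3(BJ)/def2-SVP, in electronic energy, raises the barrier, counted from the reactant at its lowest located minimum, by 2.8 kcal/mol. Likewise, going from the gas phase to the SMD (solvation model based on density) continuum model of acetonitrile at B3LYP-D3(BJ)/def2-SVP, in electronic energy, raises the barrier, counted from the reactant at its lowest located minimum, by 4.5 kcal/mol.

Next comes the geometry of the two breaking bonds, one at a time. The path opens with O2-C6 measuring 1.39 Å at the reactant end of the path and comes to O2-C6 measuring 2.14 Å at the transition state. The forecast of 1.55 Å for O2-C6 was 0.59 Å too short. The other ring bond of the departing carbon goes from C6-C4 measuring 1.56 Å at the reactant end of the path to C6-C4 measuring 2.12 Å at the transition state. The forecast of 2.05 Å for C6-C4 was 0.07 Å too short, which counts as a hit.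

How much bonding remains across those two distances? By bond order is meant the Wiberg bond order in the IAO basis, by charge the IAO charge, at B3LYP-D3(BJ)/def2-SVP. The transition state carries an O2-C6 bond order of 0.20 at the transition state and a C6-C4 bond order of 0.32. What of the bonds that stay? The chain of atoms left behind carries an O2-C7 bond order of 1.64, a C4-C3 bond order of 1.43 and a C3-C7 bond order of 1.15. The two carbonyl groups show a C6-O5 bond order of 2.42 and a C4-O10 bond order of 1.98.

What does the departing carbon do with its charge? The path begins with C6 with a charge of 0.47 e at the reactant end of the path and reaches C6 with a charge of 0.27 e at the transition state. The carbon it leaves runs from C4 with a charge of 0.29 e at the reactant end of the path to C4 with a charge of 0.42 e at the transition state.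

In how many stages does all this happen? Along the path the bonds change in one stage. In which sequence do the two breaking bonds go? Along the path O2-C6 changes before C6-C4, and at the transition state, C6-C4 is less advanced than O2-C6. How far along has each one come? O2-C6 has made 80% of its change in bond order at the transition state. C6-C4 has made 63% of its change in bond order, and the two breaking bonds have made 72% of their change in bond order on average. The forecast that O2-C6 would resist longer than C6-C4 does not hold. Where on the path does the saddle point stand? The blind forecast that the transition state would be central does not hold: the saddle point is late.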